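Five atoms make up the ring at the saddle point of this step, three nitrogens from one partner and two carbons from the other: `COC(=O)[N-:9]/[N+:5](C)=[N:3]/C.C[C:6]#[C:2]Br>>COC(=O)[N:9]1[N:5](C)[N:3](C)[C:2](Br)=[C:6]1C`. The step drawn here, read from left to right, is a 1,3-dipolar cycloaddition of an azimine to an alkyne.

Read the drawing first. In `C/[N:3]=[N+:5](\C)[N-:9]C(=O)OC` the chain runs N9, N5, N3: the ester group stands on N9, and N5 and N3 each carry a methyl group. In `C[C:6]#[C:2]Br` C2 carries the bromine and C6 carries the methyl group. Two bonds form, N3-C2 and N9-C6. N3-N5 drops to a single bond. C2-C6, a triple bond in the alkyne, is a double bond in `COC(=O)[N:9]1[C:6](C)=[C:2](Br)[N:3](C)[N:5]1C`, with the bromine still on C2 and the methyl group still on C6.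

The saddle point and the minima on both sides were optimised at B3LYP-D3(BJ)/def2-SVP, and every other level is a single point on those geometries. Three questions are open. How high is the barrier at the geometry's own level? What does each single point make of the same saddle point? How far does each of those barriers lie from the first one?

The level is B3LYP-D3(BJ)/def2-SVP in the gas phase and the energies are given in electronic energy, unless something else is named; a barrier is counted from the separated molecules. The saddle point itself stands at a barrier of 6.9 kcal/mol in electronic energy above the separated molecules at B3LYP-D3(BJ)/def2-SVP in the gas phase. With the dispersion term taken out, the same structures carry a barrier of 16.3 kcal/mol in electronic energy above the separated molecules at B3LYP/def2-SVP//B3LYP-D3(BJ)/def2-SVP in the gas phase. The next single point brings a barrier of 12.1 kcal/mol in electronic energy above the separated molecules at B3LYP-D3(BJ)/def2-TZVP//B3LYP-D3(BJ)/def2-SVP in the gas phase. Another one brings a barrier of 11.5 kcal/mol in electronic energy above the separated molecules at PBE0-D3(BJ)/def2-TZVP//B3LYP-D3(BJ)/def2-SVP in the gas phase. The remaining two come out as a barrier of 10.3 kcal/mol in electronic energy above the separated molecules at M06-2X/6-31G(d)//B3LYP-D3(BJ)/def2-SVP in the gas phase and a barrier of 15.2 kcal/mol in electronic energy above the separated molecules at M06-2X/def2-TZVP//B3LYP-D3(BJ)/def2-SVP in the gas phase.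

Now the two ends of the step, the product against the starting pair. The calculation finds a -69.5 kcal/mol reaction energy in electronic energy between the separate, relaxed molecules of the two sides at B3LYP-D3(BJ)/def2-SVP in the gas phase and, with the dispersion term taken out, a -60.2 kcal/mol reaction energy in electronic energy between the separate, relaxed molecules of the two sides at B3LYP/def2-SVP//B3LYP-D3(BJ)/def2-SVP in the gas phase. The next two single points bring a -60.0 kcal/mol reaction energy in electronic energy between the separate, relaxed molecules of the two sides at B3LYP-D3(BJ)/def2-TZVP//B3LYP-D3(BJ)/def2-SVP in the gas phase and a -68.6 kcal/mol reaction energy in electronic energy between the separate, relaxed molecules of the two sides at PBE0-D3(BJ)/def2-TZVP//B3LYP-D3(BJ)/def2-SVP in the gas phase. The remaining two bring a -72.8 kcal/mol reaction energy in electronic energy between the separate, relaxed molecules of the two sides at M06-2X/6-31G(d)//B3LYP-D3(BJ)/def2-SVP in the gas phase and a -64.7 kcal/mol reaction energy in electronic energy between the separate, relaxed molecules of the two sides at M06-2X/def2-TZVP//B3LYP-D3(BJ)/def2-SVP in the gas phase.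

Back to the barrier, each level set beside the geometry's own, in the same order. The dispersion term comes first: at B3LYP-D3(BJ)/def2-SVP, in electronic energy, the D3(BJ) dispersion term lowers the barrier, counted from the separated molecules, by 9.4 kcal/mol. Next in the row, in electronic energy in the gas phase, the change from B3LYP-D3(BJ)/def2-SVP to B3LYP-D3(BJ)/def2-TZVP//B3LYP-D3(BJ)/def2-SVP raises the barrier, counted from the separated molecules, by 5.2 kcal/mol. Then, in electronic energy in the gas phase, the change from B3LYP-D3(BJ)/def2-SVP to PBE0-D3(BJ)/def2-TZVP//B3LYP-D3(BJ)/def2-SVP raises the barrier, counted from the separated molecules, by 4.6 kcal/mol. The third single point of the row stands like this: in electronic energy in the gas phase, the change from B3LYP-D3(BJ)/def2-SVP to M06-2X/6-31G(d)//B3LYP-D3(BJ)/def2-SVP raises the barrier, counted from the separated molecules, by 3.4 kcal/mol. The row ends here: in electronic energy in the gas phase, the change from B3LYP-D3(BJ)/def2-SVP to M06-2X/def2-TZVP//B3LYP-D3(BJ)/def2-SVP raises the barrier, counted from the separated molecules, by 8.3 kcal/mol.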